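`CO[C@@H](Cc1ccccc1)C[C:5](Cc1ccccc1)=[O:7].[FeH2:8]<-1<-2(<-[P:3](C(C)C)(C(C)C)CC[NH:4]2CC[P:1]1(C(C)C)C(C)C)<-[C-]#[O+]`

Hydrides H8a and H8b sit on Fe8, the metal centre of this step, and the partner is a ketone: `CO[C@@H](Cc1ccccc1)C[C:5](Cc1ccccc1)=[O:7].[FeH2:8]<-1<-2(<-[P:3](C(C)C)(C(C)C)CC[NH:4]2CC[P:1]1(C(C)C)C(C)C)<-[C-]#[O+]>>CO[C@@H](Cc1ccccc1)C[C@H:5](Cc1ccccc1)[O-:7].[FeH+:8]<-1<-2(<-[P:1](C(C)C)(CC[NH:4]2CC[P:3]1(C(C)C)C(C)C)C(C)C)<-[C-]#[O+]`. In the ketone, C5 bears O7, a benzyl group and a chain carrying a methoxy group and a second benzyl group. In the starting complex Fe8 holds carbon monoxide and an amine pincer with two diisopropylphosphino arms. Both energies and geometries were obtained with a neural network potential named OrbMol v2. At the start the two molecules form one complex. What happens here is a hydride transfer from iron to a carbonyl carbon, which gives an ion pair. By the drawing, C5-H8b forms while Fe8-H8b breaks. This is one step of the cycle, from a complex taken as already formed. The complex was taken as a singlet at all three points.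

The forecaster had the drawing, the kind of step, the method and a note on the starting form, but no number. The forecaster reasoned that H8a and H8b lay across the metal from each other, each weakening the other's bond, and that the electron-rich phosphine arms made H8b very hydridic, with only the single carbon monoxide withdrawing electron density. It judged the ketone a modest acceptor, with alkyl-type groups on C5 and no conjugation to the carbonyl, and this kept the barrier from being tiny in its view. It expected H4 on N4 to hydrogen-bond to O7 as charge built, strongly stabilising the developing alkoxide. It judged the five-coordinate cation reasonably comfortable, with H8a partly compensating for the vacant site across from it. It reasoned that separating charge in the gas phase cost energy, though the contact between H4 and O7 and electrostatic attraction kept the ion pair tight, and it expected a mildly uphill step with the saddle point not far above the end state. It expected that profile to give a late-leaning saddle, pulled back towards the middle by the labile hydride, with a long partial bond from H8b to carbon, as in other metal hydride transfers.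

The calculation comes next. OrbMol v2 was fitted to ωB97M-V/def2-TZVPD, and a small network trained at that level on similar steps corrected its electronic energies. The electronic energies contain no zero-point energy, and a hydrogen moves in this step. Numbers mean gas-phase electronic energy, counted from the first minimum. The step passes over a barrier of 7.0 kcal/mol. The barrier starts from a single arrangement and conformer of the partners, and a lower one is not ruled out. The second minimum sits 4.7 kcal/mol above the first. The finish faces a return barrier of 2.3 kcal/mol. One barrier of the step, forward or back, is near the error of the method.

The geometry of the saddle point follows. C5-H8b is 1.60 Å at the top, and at the top Fe8-H8b stands at 1.65 Å. O7···H4 measures 2.07 Å at the top, and N4-H4 stands at 1.03 Å at the top. O7-C5 is 1.25 Å at the top, and Fe8-H8a is 1.54 Å at the top. Fe8-N4 reads 2.07 Å at the top. Fe8-P1 comes to 2.18 Å at the top, and Fe8-P3 is 2.23 Å at the top.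

In the product drawing, C5 carries O7, the former H8b, the benzyl group and the chain, and the iron fragment is a cation bearing H8a. At the end H8b still bridges to Fe8, a contact that is not drawn. H4 stays on N4, and at the end it holds O7 in an ion pair, and its own move was not followed. No bond lengths are given for the start and the end, as too few were checked.

The verdicts on the forecast can now be given. On the barrier the forecaster named 10.0 kcal/mol, which is 3.0 kcal/mol too high, and the forecast of 5.0 kcal/mol for end minus start lay 0.3 kcal/mol too high. The guess of 1.60 Å for C5-H8b at the saddle point met the computed value, and the guess for Fe8-H8b in the transition state, 1.70 Å, came out 0.05 Å too long.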